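Let us begin with what you can read off the drawing, and here is the whole change as drawn: `CC(C)(C)Oc1cc[c:5](-[c:3]2[n:4][o:7][c:1](=O)[o:2]2)cn1>>CC(C)(C)Oc1cc[c:5]([N:4]=[C:3]=[O:2])cn1.O=[C:1]=[O:7]`. What hangs on C3? A six-membered ring with one nitrogen in it, joined through its carbon C5. The same C3 is also a member of a five-membered ring. Walk around that ring with me: from C3 to N4, from N4 to O7, from O7 to C1, from C1 to O2, and back to C3. C1 carries a carbonyl oxygen outside the ring. And what sits next to C5? Two carbons of the six-membered ring, one of which leads on to the nitrogen of that ring. Across the ring from C5 stands the carbon that bears the tert-butoxy group, and that carbon is bonded to the same nitrogen.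

Now what has to happen? Read the right-hand side atom by atom. In the isocyanate `CC(C)(C)Oc1cc[c:5]([N:4]=[C:3]=[O:2])cn1`, N4 carries the six-membered ring and is bonded to C3, and C3 is bonded to O2. The other product, carbon dioxide `O=[C:1]=[O:7]`, holds C1, O7 and the carbonyl oxygen. The six-membered ring therefore changes its partner: C5-N4 forms and C5-C3 breaks. The five-membered ring opens at two places: N4-O7 breaks and C1-O2 breaks. C3-O2 rises to a double bond, and O7-C1 rises to a double bond as well. The tert-butoxy group and the nitrogen of the six-membered ring keep all their bonds. You can count it off: one bond forms, three break, and all six changes belong to this one step.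

Energies are electronic, at B3LYP-D3(BJ)/def2-SVP; the barrier is counted from the minimum at the reactant end of the path; each number in a solvent rests on single points at the gas-phase geometries and is set against the gas phase; 0.5 kcal/mol or less counts as about the same. For this saddle point the calculation gives a barrier of 40.8 kcal/mol in the gas phase. Acetonitrile lowers the barrier by 0.8 kcal/mol in the conductor-like model and lowers it by 1.1 kcal/mol in SMD. Toluene lowers the barrier by 0.4 kcal/mol in the conductor-like model and lowers it by 0.5 kcal/mol in SMD: both count as about the same as in the gas phase. Between the two solvents in the conductor-like model the barrier differs by 0.4 kcal/mol, which counts as about the same. Charges are IAO charges. The labelled atoms are, as drawn, C1, O2, C3, N4 and O7 of the five-membered ring and C5 of the six-membered ring; at them C5-N4 forms, C5-C3, N4-O7 and C1-O2 break, and C3-O2 and O7-C1 rise to double bonds. The labelled atoms bear 0.34 e more charge, whatever its sign, at the transition state than at the reactant end of the path. In every 100 steps computed alike whose labelled atoms bear over 0.10 e more charge, signs aside, at the transition state, acetonitrile in the conductor-like model lowers the barrier in 62, raises it in 17 and leaves it about the same in 21: this step belongs to the 62 with the lower barrier; in SMD acetonitrile lowers this step's barrier.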